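Question: for the exchange between propene and peracetic acid drawn as `C=[CH:7]C.C[C:3](=O)[O:5]O>>C=[C:7](C)[C:3](C)=O.O[OH:5]`, how high is the barrier, how long are the changing bonds at the saddle point, and where on the path does the saddle point lie?

The forecaster could see the two drawn structures, the list of bonds that change, the level of theory and the medium. It could see no energy, no distance and no bond order from the calculation. To fix the names, partner A is `C=[CH:7]C`, which bears H7 and C7, and partner B is `C[C:3](=O)[O:5]O`, which bears C3 and O5. As drawn, C7 is the middle carbon of the alkene and carries a methyl group and H7. C3 is the carbonyl carbon of the peracid and carries a methyl group and O5, which in turn carries a hydroxyl group. In the products an acetyl group stands on C7 where H7 stood, and the former H7 stands on O5. C3-C7 forms and O5-H7 forms, while C7-H7 breaks and C3-O5 breaks. The four reacting atoms close a ring of four at the transition state.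

The forecaster reasoned that so tight a ring would push the migrating hydrogen into a bridging place at acute angles, with poor overlap. It thought that nothing in the two molecules would ease this. In the forecaster's view the carbonyl oxygen could not take the hydrogen through a wider ring, and it judged the methyl groups to be spectators. The forecaster argued that the bond from the vinylic carbon to hydrogen would be costly to break, and that the acyl-oxygen bond would have to break in the same step. It therefore expected a barrier beyond thermal reach. For the geometry, the forecaster pictured the acyl-oxygen bond as clearly stretched beyond its normal length. It expected the new bond from oxygen to hydrogen to be still long, with the hydrogen roughly midway between carbon and oxygen. The forecaster reasoned that making and breaking would both stand about midway, so it guessed a central transition state.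

Now the geometry of the optimised structures. The acyl-oxygen bond starts with a C3-O5 distance of 1.37 Å at the reactant end of the path, and the saddle point shows a C3-O5 distance of 1.92 Å at the transition state. On this bond, the forecast of 1.95 Å for C3-O5 came out 0.03 Å too long, which counts as a hit. The hydrogen starts on carbon with a C7-H7 distance of 1.10 Å at the reactant end of the path. At the saddle point it is found with a C7-H7 distance of 1.30 Å at the transition state and an O5-H7 distance of 1.32 Å. The forecast of 1.30 Å for O5-H7 came out 0.02 Å too short, which counts as a hit. The fourth side of the ring is the new carbon-carbon bond, with a C3-C7 distance of 1.98 Å, against a C3-C7 distance of 1.51 Å at the product end of the path.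

Next, the height of the saddle point. A word on conventions: what follows is electronic energy at ωB97M-V/def2-TZVP on geometries from B3LYP-D3(BJ)/def2-SVP in the gas phase wherever nothing else is named, with each barrier counted from the complex of the two partners. The climb comes out as a 71.9 kcal/mol barrier in electronic energy above the complex of the two partners at ωB97M-V/def2-TZVP//B3LYP-D3(BJ)/def2-SVP in the gas phase. Against that number, the blind forecast of 68.0 kcal/mol for the barrier in electronic energy above the complex of the two partners at ωB97M-V/def2-TZVP//B3LYP-D3(BJ)/def2-SVP in the gas phase came out 3.9 kcal/mol too low. Across the whole step the calculation finds a reaction energy in electronic energy between the minima at the two ends of the path at ωB97M-V/def2-TZVP//B3LYP-D3(BJ)/def2-SVP in the gas phase that comes to 5.0 kcal/mol.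

What remains is how far each bond has come at the top. For the terms used, by bond order is meant the Wiberg bond order in the IAO basis, by charge the IAO charge, at B3LYP-D3(BJ)/def2-SVP. Of the two bonds being made, C3-C7 stands at 41% of its change in bond order at the transition state, and O5-H7 stands at 38% of its change in bond order. Of the two bonds being given up, C7-H7 stands at 52% of its change in bond order, and C3-O5 stands at 63% of its change in bond order. Over the whole ring, on average the four forming and breaking bonds stand at 48% of their change in bond order. As to the place of the saddle point on the path, the blind forecast that the transition state would be central holds: this is a central transition state.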